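How high is the barrier of the step `Br[C:5]([CH:8]=[CH2:1])=[CH2:6].C/[N:4]=[CH:9]/c1cc(F)cc(F)c1>>C[N:4]1[CH2:6][C:5](Br)=[CH:8][CH2:1][C@H:9]1c1cc(F)cc(F)c1`, how long are its two new bonds at the transition state, and what does that transition state look like?

The forecaster could see the two structures, the bonds that change, the level and the medium, and it could see no number of the calculation. The step drawn here, read from left to right, is a hetero-Diels-Alder reaction of a diene with a heterodienophile. Partner A is `[CH2:1]=[CH:8][C:5](=[CH2:6])Br`, which bears C1, C5, C6 and C8, and partner B is `C/[N:4]=[CH:9]/c1cc(F)cc(F)c1`, which bears N4 and C9.

The structures can be read directly. Partner A is a chain of four carbons, C6, C5, C8 and C1, with double bonds at C5-C6 and C1-C8 and with bromine on C5. Partner B carries the carbon-nitrogen double bond C9-N4, with the methyl group on N4 and the difluorophenyl ring on C9. The product is a six-membered ring made of N4, C6, C5, C8, C1 and C9. Two bonds form, C1-C9 and C6-N4. C8-C5 rises to a double bond, and C1-C8, C5-C6 and C9-N4 each drop to a single bond.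

The forecaster reasoned that C9 would be the electrophilic end of partner B, helped by the aryl group. It thought N4 would be the more electron-rich end, and it judged C1 to be the diene carbon most enriched by the bromine, probably mistakenly, since bromine on C5 donates mainly to C6. From that judgement, the forecaster expected the best match to be C1 with C9, so C1-C9 should be the shorter contact at the transition state, while C6-N4 should stay the longer one. For the height, the forecaster reasoned that a neutral carbon-nitrogen double bond should be a sluggish partner in the gas phase with no acid to activate it. It thought the two fluorine atoms would pull density from C9 only modestly, and it expected the internal bromine to be no strong donor either. Both points should push the barrier up. The forecaster judged that one bond partly formed and the other loosely engaged would make the transition state central.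

Now to the calculation, where the path runs in one stage. The transition state is endo, and its reacting atoms form a ring of six atoms. Its optimised structure has a C1-C9 distance of 2.45 Å at the transition state. The forecast of 2.10 Å for C1-C9 proved 0.35 Å too short. The bond to nitrogen shows a C6-N4 distance of 1.89 Å. The forecast of 2.50 Å for C6-N4 proved 0.61 Å too long. For scale, the product end of the path has a C1-C9 distance of 1.54 Å at the product end of the path and a C6-N4 distance of 1.46 Å.

The energies are the next matter. The level is ωB97M-V/def2-TZVP//B3LYP-D3(BJ)/def2-SVP in the gas phase, the energies are given in electronic energy and a barrier is counted from the separated molecules, unless something else is named. Over the whole step there is a reaction energy that comes to -33.5 kcal/mol between the separate, relaxed molecules of the two sides, in electronic energy at ωB97M-V/def2-TZVP//B3LYP-D3(BJ)/def2-SVP in the gas phase. Partner A has the HOMO of partner A at -6.8 eV at B3LYP-D3(BJ)/def2-SVP and the LUMO of partner A at -1.3 eV at B3LYP-D3(BJ)/def2-SVP. Partner B has the HOMO of partner B at -7.0 eV at B3LYP-D3(BJ)/def2-SVP and the LUMO of partner B at -1.7 eV at B3LYP-D3(BJ)/def2-SVP. Set side by side, the gap from the HOMO of partner B to the LUMO of partner A at B3LYP-D3(BJ)/def2-SVP, 5.7 eV, is larger than the gap from the HOMO of partner A to the LUMO of partner B at B3LYP-D3(BJ)/def2-SVP, 5.0 eV. As for the medium, going from the gas phase to the SMD (solvation model based on density) continuum model of toluene at B3LYP-D3(BJ)/def2-SVP, in electronic energy, moves the barrier, counted from the separated molecules, by 0.0 kcal/mol: the two values count as about the same. The polar continuum gives a second case: going from the gas phase to the SMD (solvation model based on density) continuum model of acetonitrile at B3LYP-D3(BJ)/def2-SVP, in electronic energy, moves the barrier, counted from the separated molecules, by 0.7 kcal/mol: the two values count as about the same. For the height itself, one set of structures, the saddle point and the minima on both sides as optimised at B3LYP-D3(BJ)/def2-SVP, gives a barrier in electronic energy above the separated molecules in the gas phase of 18.5 kcal/mol at B3LYP-D3(BJ)/def2-SVP, 31.8 kcal/mol at B3LYP/6-31G(d), 22.8 kcal/mol at B3LYP-D3(BJ)/def2-TZVP, 19.7 kcal/mol at PBE0-D3(BJ)/def2-TZVP and 25.2 kcal/mol at ωB97M-V/def2-TZVP. The blind forecast of 27.0 kcal/mol for the barrier in electronic energy above the separated molecules at ωB97M-V/def2-TZVP//B3LYP-D3(BJ)/def2-SVP in the gas phase proved 1.8 kcal/mol too high, which counts as a hit.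

What remains is the look of the transition state. The charges are IAO charges and the bond orders are of Wiberg's kind, in the IAO basis, at B3LYP-D3(BJ)/def2-SVP. The bond order of C1-C9 at the transition state, 0.26, is smaller than that of C6-N4, 0.54. The bonds of the old frame have a bond order of 1.38 for C8-C5 at the transition state and a bond order of 1.36 for C5-C6. C1-C9 has covered 26% of the way to its product bond order, and C6-N4 has covered 53% of the way to its product bond order. On average the two forming bonds stand at 40% of their change in bond order. The blind forecast that the transition state would be central does not hold: this is an early transition state.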